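In `[N-:9]=[N+:8]=[O:3].COc1ccccc1C[C:1]#[CH:4]>>COc1ccccc1C[c:1]1[n:9][n:8][o:3][cH:4]1`, which bonds have to be made, and which have to be broken? The step drawn here, read from left to right, is a 1,3-dipolar cycloaddition of nitrous oxide to an alkyne.

You make two new bonds, O3-C4 and N9-C1. And which bonds are gone? As drawn, no pair of bonded atoms comes apart: O3-N8, N8-N9 and C4-C1 join the same atoms on both sides. What differs is how they are drawn. C4-C1 is a triple bond on the left and a ring bond on the right, while O3-N8 and N8-N9 are double bonds on the left and ring bonds on the right.

What are the two molecules on the left? One is nitrous oxide, `[N-:9]=[N+:8]=[O:3]`, a chain of three atoms with the formal negative charge on the end atom N9, the formal positive charge on the middle atom N8, and O3 at the other end. The other is the terminal alkyne `[CH:4]#[C:1]Cc1ccccc1OC`: C4 carries a hydrogen, and C1 carries a methylene group that links it to a benzene ring with a methoxy group on the neighbouring ring carbon. And what stands on the right? One molecule, `COc1ccccc1C[c:1]1[cH:4][o:3][n:8][n:9]1`, with a five-membered ring of C1, N9, N8, O3 and C4 and no formal charges.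

A single level serves throughout, B3LYP-D3(BJ)/def2-SVP in the gas phase, for geometries and harmonic frequencies too; the class is one in which two molecules become one; the two reaction energies told here are taken between the separate, relaxed molecules of the two sides, as the product side's energy less the reactant side's. The electronic reaction energy of this step, -46.7 kcal/mol, becomes -42.9 kcal/mol with zero-point energy: the correction amounts to +3.8 kcal/mol. Every vibration keeps some energy even at absolute zero, its zero-point energy; where two molecules join, part of their translation and rotation turns into new vibrations, which add to the product side's zero-point energy. Class aside, over 22,029 computed steps in which two molecules become one, none larger than 28 non-hydrogen atoms, the corrections centre on a median of +4.5 kcal/mol, with four in five between +3.4 kcal/mol and +5.6 kcal/mol; where no class is known, add 4.5 kcal/mol to the electronic reaction energy and keep a margin of 1.1 kcal/mol. That count is mostly of cycloadditions, though, and a whole class of any kind can lie outside its margin. Among 56 counted steps of this class the median correction is +3.5 kcal/mol; +3.2 kcal/mol to +3.9 kcal/mol holds four in five; the step told here stands inside that range. On a further step of the class the estimate of the reaction energy with zero-point energy is its electronic reaction energy plus 3.5 kcal/mol, give or take 0.4 kcal/mol (how far that range reaches from its median); the two margins come from how far the corrections scatter; the error of the level itself is in neither. For this step the coarser estimate is -42.2 kcal/mol, the computed value -42.9 kcal/mol: 0.7 kcal/mol away, inside the coarser rule's margin of 1.1 kcal/mol. The class's rule on this step: -46.7 kcal/mol plus 3.5 kcal/mol gives -43.2 kcal/mol, 0.3 kcal/mol from the computed -42.9 kcal/mol, inside the class's margin of 0.4 kcal/mol; the nearer estimate is the class's.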